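The question: how high is the barrier of the step `CC[N:6]=[N+:2]=[N-:7].COC[C:8](C)=[CH2:3]>>CC[N:6]1[N:2]=[N:7][CH2:3][C@@:8]1(C)COC`, and how does that number change with the level of theory and the medium?

In the azide `CC[N:6]=[N+:2]=[N-:7]`, an ethyl group sits on N6, N2 is the central nitrogen and N7 is the terminal nitrogen. In the alkene `COC[C:8](C)=[CH2:3]`, C8 carries a methyl group and a methoxymethyl group, while C3 is a methylene end. Two bonds form, N6-C8 and N7-C3. N6-N2 and C8-C3 each drop to a single bond. The product `CC[N:6]1[N:2]=[N:7][CH2:3][C@@:8]1(C)COC` has a ring of five atoms, made up of N6, N2, N7, C3 and C8, with the ethyl group still on N6 and both groups still on C8.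

As drawn, from left to right, this step is a 1,3-dipolar cycloaddition of an azide to an alkene.

The forecaster reasoned that neither partner was strongly polarised. It expected a mediocre pairing of frontier orbitals and a high barrier. The forecaster thought the methoxymethyl group would give no electronic help. The forecaster argued that the methyl and methoxymethyl groups on C8 would press on the ethyl group on N6. The forecaster reasoned that two pi bonds would be exchanged for two new single bonds, with a nitrogen-nitrogen double bond kept. It expected a clearly exothermic step. It also expected less energy released than with an activated alkene.

A number now needs its terms: unless something else is named, an energy here is an electronic energy at ωB97M-V/def2-TZVP on geometries from B3LYP-D3(BJ)/def2-SVP in the gas phase and a barrier is counted from the separated molecules. The calculation gives the step a barrier that comes to 18.3 kcal/mol in electronic energy above the separated molecules at ωB97M-V/def2-TZVP//B3LYP-D3(BJ)/def2-SVP in the gas phase. The blind forecast of 25.0 kcal/mol for the barrier in electronic energy above the separated molecules at ωB97M-V/def2-TZVP//B3LYP-D3(BJ)/def2-SVP in the gas phase proved 6.7 kcal/mol too high.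

Next comes the level of theory: with the saddle point and the minima on both sides kept as optimised at B3LYP-D3(BJ)/def2-SVP, the barrier in electronic energy above the separated molecules in the gas phase comes to 11.0 kcal/mol at B3LYP-D3(BJ)/def2-SVP, 21.0 kcal/mol at M06-2X/def2-TZVP, 11.2 kcal/mol at PBE0-D3(BJ)/def2-SVP and 18.3 kcal/mol at ωB97M-V/def2-TZVP. Set against the level of the geometries, from B3LYP-D3(BJ)/def2-SVP to M06-2X/def2-TZVP//B3LYP-D3(BJ)/def2-SVP the barrier, counted from the separated molecules, rises by 10.0 kcal/mol; both barriers are in electronic energy in the gas phase. In the other pair, from B3LYP-D3(BJ)/def2-SVP to PBE0-D3(BJ)/def2-SVP//B3LYP-D3(BJ)/def2-SVP the barrier, counted from the separated molecules, moves by 0.2 kcal/mol: the two values count as about the same; both barriers are in electronic energy in the gas phase.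

The medium comes last, with two solvents in two continuum models each. One solvent gives this pair of shifts: at B3LYP-D3(BJ)/def2-SVP, in electronic energy, a conductor-like polarizable continuum model of acetonitrile in place of the gas phase raises the barrier, counted from the separated molecules, by 2.3 kcal/mol, and at B3LYP-D3(BJ)/def2-SVP, in electronic energy, the SMD (solvation model based on density) continuum model of acetonitrile in place of the gas phase raises the barrier, counted from the separated molecules, by 1.1 kcal/mol. The second solvent closes the comparison: at B3LYP-D3(BJ)/def2-SVP, in electronic energy, a conductor-like polarizable continuum model of toluene in place of the gas phase raises the barrier, counted from the separated molecules, by 1.3 kcal/mol, and at B3LYP-D3(BJ)/def2-SVP, in electronic energy, the SMD (solvation model based on density) continuum model of toluene in place of the gas phase moves the barrier, counted from the separated molecules, by 0.0 kcal/mol: the two values count as about the same.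

The step leads to a -27.1 kcal/mol reaction energy in electronic energy between the minima at the two ends of the path at ωB97M-V/def2-TZVP//B3LYP-D3(BJ)/def2-SVP in the gas phase. The same path shows a -23.0 kcal/mol reaction energy in electronic energy between the minima at the two ends of the path at B3LYP-D3(BJ)/def2-SVP in the gas phase. The two sides show a -32.4 kcal/mol reaction energy in electronic energy between the separate, relaxed molecules of the two sides at ωB97M-V/def2-TZVP//B3LYP-D3(BJ)/def2-SVP in the gas phase. The blind forecast of -22.0 kcal/mol for the reaction energy in electronic energy between the separate, relaxed molecules of the two sides at ωB97M-V/def2-TZVP//B3LYP-D3(BJ)/def2-SVP in the gas phase proved 10.4 kcal/mol too high.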